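Two bonds have to be made in `[CH2:5]=[CH:4][CH:9]=[CH2:7].O=[N+]([O-])/[CH:3]=[CH:1]/C(F)(F)F>>O=[N+]([O-])[C@@H:3]1[CH2:5][CH:4]=[CH:9][CH2:7][C@H:1]1C(F)(F)F`: C5-C3 and C7-C1. Among the bonds already present, C5-C4 drops to a single bond, C9-C7 drops to a single bond, and C3-C1 drops to a single bond, while C4-C9 rises to a double bond. The nitro group stands on C3 and the trifluoromethyl group on C1.

The step drawn here, read from left to right, is a Diels-Alder reaction.

At the transition state the reacting atoms form a ring of six atoms, and its shape is exo, with the nitro group as the reference group. How high is the climb to this saddle point, and does that question have one answer? What becomes of the number when the kind of energy changes, and what becomes of it when the level changes?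

The convention comes first: energies are given in electronic energy at ωB97M-V/def2-TZVP//B3LYP-D3(BJ)/def2-SVP in the gas phase and a barrier is counted from the separated molecules, unless something else is named. On that footing, the calculation finds a barrier of 12.0 kcal/mol at ωB97M-V/def2-TZVP//B3LYP-D3(BJ)/def2-SVP in the gas phase, in electronic energy, above the separated molecules.

What does the zero-point energy do to that figure? This kind of energy gives a barrier of 14.1 kcal/mol at ωB97M-V/def2-TZVP//B3LYP-D3(BJ)/def2-SVP in the gas phase, in electronic energy with zero-point energy, above the separated molecules.

The enthalpy of activation is the difference in enthalpy between the transition state and the reactants, which is the energy of the climb with thermal motion included, at constant pressure. For this saddle point the figure is a barrier of 13.1 kcal/mol at ωB97M-V/def2-TZVP//B3LYP-D3(BJ)/def2-SVP in the gas phase, in enthalpy, above the separated molecules.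

And in free energy? Here the calculation arrives at a barrier of 27.5 kcal/mol at ωB97M-V/def2-TZVP//B3LYP-D3(BJ)/def2-SVP in the gas phase, in free energy (harmonic, 1 atm), above the separated molecules. The treatment of the low modes is the next choice, and it brings a barrier of 27.7 kcal/mol at ωB97M-V/def2-TZVP//B3LYP-D3(BJ)/def2-SVP in the gas phase, in free energy (low modes after Grimme, 1 atm), above the separated molecules. The standard state is the final choice of this kind. It gives a barrier of 25.6 kcal/mol at ωB97M-V/def2-TZVP//B3LYP-D3(BJ)/def2-SVP in the gas phase, in free energy (harmonic, 1 M), above the separated molecules, and beside that stands a barrier of 25.8 kcal/mol at ωB97M-V/def2-TZVP//B3LYP-D3(BJ)/def2-SVP in the gas phase, in free energy (low modes after Grimme, 1 M), above the separated molecules.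

What happens if the structures stay and only the method of the energy changes? Level after level on the same structures (the saddle point and the minima on both sides, from B3LYP-D3(BJ)/def2-SVP), the barrier in electronic energy above the separated molecules in the gas phase reads 4.5 kcal/mol at B3LYP-D3(BJ)/def2-SVP, 11.0 kcal/mol at ωB97X-D/6-311+G(d,p), 8.5 kcal/mol at ωB97X-D/def2-SVP, 13.4 kcal/mol at ωB97X-D/def2-TZVP and 12.0 kcal/mol at ωB97M-V/def2-TZVP. Three shifts come out of that comparison. With B3LYP-D3(BJ)/def2-SVP as the reference, ωB97X-D/def2-SVP//B3LYP-D3(BJ)/def2-SVP gives a barrier, counted from the separated molecules, that is 4.0 kcal/mol higher, in electronic energy in the gas phase. Next, with B3LYP-D3(BJ)/def2-SVP as the reference, ωB97X-D/6-311+G(d,p)//B3LYP-D3(BJ)/def2-SVP gives a barrier, counted from the separated molecules, that is 6.5 kcal/mol higher, in electronic energy in the gas phase. Then, with B3LYP-D3(BJ)/def2-SVP as the reference, ωB97X-D/def2-TZVP//B3LYP-D3(BJ)/def2-SVP gives a barrier, counted from the separated molecules, that is 8.9 kcal/mol higher, in electronic energy in the gas phase.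

Where does the step lead once the two new bonds stand?

The ring closure has a reaction energy of -46.6 kcal/mol at B3LYP-D3(BJ)/def2-SVP in the gas phase, in electronic energy, between the minima at the two ends of the path.

The calculation also finds a reaction energy of -49.7 kcal/mol at ωB97M-V/def2-TZVP//B3LYP-D3(BJ)/def2-SVP in the gas phase, in electronic energy, between the minima at the two ends of the path.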